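Note to self, groups straight off the drawing: `CC(=O)OC[C:2]#[N+:9][N-:1]/[C:4](C)=[N:8]/C1CC1>>CC(=O)OC[c:2]1[n:9][n:1][c:4](C)[n:8]1C1CC1`. On the left, C2 carries a methylene group that leads to the ester oxygen, and C2 is triply bonded to N9, which holds the formal plus charge. N1, next along the chain, holds the formal minus charge. C4 carries a methyl group and is double-bonded to N8, and N8 carries the cyclopropyl ring.

As drawn, from left to right, this step is a ring closure of an N-imidoyl nitrile imine to a 4H-1,2,4-triazole.

The chain of C2, N9, N1, C4 and N8 has to curl round and close on itself. C2-N8 is the one new bond as drawn, and no bond breaks. The product has a five-membered ring, and its drawing holds no formal charges. Written with alternating bonds, the ring has C2-N9 and N1-C4 as double bonds and C4-N8 as a single bond.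

Questions to work through. How close are C2 and N8 at the saddle point? How much of the new bond exists there, and what is going on in the chain between them? Does either closing atom carry a different charge there than in the reactant? How high is the climb, and where does the step end?

The optimised saddle point has C2-N8 at 2.47 Å at the transition state, and the path ends with C2-N8 at 1.38 Å at the product end of the path. By bond order is meant the Wiberg bond order in the IAO basis, by charge the IAO charge, at B3LYP-D3(BJ)/def2-SVP. For the new bond, the saddle point shows C2-N8 with a bond order of 0.19 at the transition state, and C2-N8 has made 12% of its change in bond order. Along the chain, the same structure has C2-N9 with a bond order of 2.11, N1-C4 with a bond order of 1.10 and C4-N8 with a bond order of 1.73. The saddle point is early, and the path runs in one stage.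

Now the two closing atoms and their charges. The carbon side has C2 with a charge of -0.02 e at the reactant end of the path and C2 with a charge of 0.04 e at the transition state. The nitrogen side has N8 with a charge of -0.33 e at the reactant end of the path and N8 with a charge of -0.31 e at the transition state.

On to the energy. Here the level is ωB97M-V/def2-TZVP//B3LYP-D3(BJ)/def2-SVP in the gas phase, energies are told in electronic energy and a barrier is measured from the reactant at its lowest located minimum, save where something else is named. The climb to the saddle point comes out as a barrier that comes to 3.2 kcal/mol above the reactant at its lowest located minimum, in electronic energy at ωB97M-V/def2-TZVP//B3LYP-D3(BJ)/def2-SVP in the gas phase. What does a continuum of acetonitrile do to that climb? Going from the gas phase to the SMD (solvation model based on density) continuum model of acetonitrile at B3LYP-D3(BJ)/def2-SVP, in electronic energy, moves the barrier, counted from the reactant at its lowest located minimum, by 0.2 kcal/mol: the two values count as about the same. The step ends with a reaction energy that comes to -65.7 kcal/mol between the reactant and the product, each at its lowest located minimum, in electronic energy at ωB97M-V/def2-TZVP//B3LYP-D3(BJ)/def2-SVP in the gas phase.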